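The formyl member: `COC(=O)C[N+:3](=[CH2:4])[O-:9].O=C[CH:1]=[CH2:5]>>COC(=O)C[N:3]1[CH2:4][C@H:1](C=O)[CH2:5][O:9]1`. The methoxy member: `COC(=O)C[N+:3](=[CH2:4])[O-:9].CO[CH:1]=[CH2:5]>>COC(=O)C[N:3]1[CH2:4][C@@H:1](OC)[CH2:5][O:9]1`. The two reactions drawn here belong to one class: read from left to right, each is a 1,3-dipolar cycloaddition of a nitrone to an alkene.

A single group is exchanged between the two structures: C1 of the alkene bears a formyl group in the formyl member and a methoxy group in the methoxy member. The dipole is the same molecule in both, a nitrone with N3 formally positive, O9 formally negative and C4 a methylene end doubly bonded to N3; the nitrogen also carries a methylene linked to a methyl ester group. The alkene partner is propenal in the formyl member and methyl vinyl ether in the methoxy member, each with the double bond C1-C5 ending in the methylene carbon C5. In both reactions two bonds form, C4-C1 and O9-C5, and none breaks as drawn. C4-N3 drops to a single bond, and so does C1-C5. The changed group thus sits directly on a reacting atom: C1, the atom that gains the new bond to C4. Each product is an isoxazolidine, a saturated ring of five atoms running N3, C4, C1, C5, O9, in which N3 and O9 are neighbours, and it carries no formal charges.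

All barriers here are electronic energies in the gas phase; each structure is the one optimised at B3LYP-D3(BJ)/def2-SVP, whatever the level of its energy; a barrier means, for both members, the height above the separated molecules; no lower barrier is named where the two lie within 1.0 kcal/mol. The members are compared by their exo transition states, and the endo ones are left out. For the formyl member the barrier at B3LYP-D3(BJ)/def2-SVP is 2.5 kcal/mol, for the methoxy member it is 12.1 kcal/mol: the formyl member has the lower barrier, by 9.6 kcal/mol. The barriers at B3LYP-D3(BJ)/def2-TZVP are 6.8 kcal/mol for the formyl member and 17.4 kcal/mol for the methoxy member: the formyl member has the lower barrier, by 10.6 kcal/mol. The formyl member's barrier moves by +4.3 kcal/mol from B3LYP-D3(BJ)/def2-SVP to B3LYP-D3(BJ)/def2-TZVP, the methoxy member's by +5.3 kcal/mol; with its sign, as the methoxy member's barrier less the formyl member's, the gap reads +9.6 kcal/mol and then +10.6 kcal/mol: a move of 1.0 kcal/mol. Over 436 counted pairs, made of 554 reactions of this class, by size, the median move is 5.5 kcal/mol for a barrier and 0.5 kcal/mol for a gap, and eight gaps of ten move by 1.0 kcal/mol or less; of the 321 pairs whose gap is called at B3LYP-D3(BJ)/def2-SVP, the order at B3LYP-D3(BJ)/def2-TZVP is the same in 289, the reverse in 2 and too close to call in 30; this pair is one of those counted. As for a further pair of this class, the gap at B3LYP-D3(BJ)/def2-SVP carries over to B3LYP-D3(BJ)/def2-TZVP as it is, within 1.0 kcal/mol in eight cases of ten; the barriers themselves move at least twice as far: 5.5 kcal/mol in the median against 0.5 kcal/mol; what is counted is what the change of level does to a pair's gap, not the error of either level. Worked on this pair: a move of 1.0 kcal/mol, within the allowance of 1.0 kcal/mol; the pair's order holds: the formyl member has the lower barrier at B3LYP-D3(BJ)/def2-SVP and at B3LYP-D3(BJ)/def2-TZVP.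

How often such an estimate holds was counted on some computed cases of the class; for further cases it may hold less often.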